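The groups on and next to the reacting atoms can be read off the step as drawn: `c1ccc([C:7]2=[CH:8][CH:9]=[CH:5]CC2)cc1.N#C[C:2]#[CH:1]>>N#C[C:2]1=[CH:1][C@@:7]2(c3ccccc3)CC[C@@H:5]1[CH:9]=[CH:8]2`. As drawn, from left to right, this step is a Diels-Alder reaction with an alkyne as the dienophile.

What is the molecule that holds C7? `[CH:9]1=[CH:5]CC[C:7](c2ccccc2)=[CH:8]1` is a six-membered carbon ring with two double bonds, C8-C7 and C5-C9, joined through the single bond C9-C8. Two methylene groups complete the ring between C5 and C7.

What sits on each of these ring atoms? C7 carries a phenyl group and one methylene group. C5 carries a hydrogen and the other methylene group. C8 and C9 carry one hydrogen each.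

What is its partner? `[CH:1]#[C:2]C#N` is an alkyne with the triple bond C2-C1, a cyano group on C2 and a hydrogen on C1.

Which bonds are new on the product side? Two bonds form, C5-C2 and C7-C1. The phenyl-bearing C7 is joined to C1, the carbon with the hydrogen, and C5 is joined to C2, the carbon with the cyano group.

Which bonds are gone? No bond breaks as drawn. C2-C1 is triple on the left and double on the right. C8-C7 drops to a single bond, C5-C9 drops to a single bond, and C9-C8 rises to a double bond.

What stands on the right? `N#C[C:2]1=[CH:1][C@:7]2(c3ccccc3)[CH:8]=[CH:9][C@H:5]1CC2` is a bicyclic molecule in which C7 and C5 are linked by three bridges of two carbons each. One bridge is C1 and C2, with the cyano group on C2. One is C8 and C9. One is the two methylene groups.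

By reaction energy is meant the difference between the separate, relaxed molecules of the two sides; both levels are run on one set of geometries, from B3LYP-D3(BJ)/def2-SVP; electronic energies in the gas phase are used throughout. The reaction energy of this step is -39.9 kcal/mol at B3LYP/def2-SVP, -49.2 kcal/mol at B3LYP-D3(BJ)/def2-SVP: a shift of -9.3 kcal/mol. In this class, with 121 steps counted, shifts run from -10.8 kcal/mol to -6.9 kcal/mol in eight cases of ten, with a median of -8.6 kcal/mol; this step, one of those counted, lies inside that span. Given a further step of the class, take 8.6 kcal/mol off its reaction energy at B3LYP/def2-SVP to estimate the one at B3LYP-D3(BJ)/def2-SVP, usually to within 2.2 kcal/mol (how far that span reaches from its median); that margin is on the change of level alone. This step by the rule: -39.9 kcal/mol less 8.6 kcal/mol comes to -48.5 kcal/mol, against -49.2 kcal/mol at B3LYP-D3(BJ)/def2-SVP, a gap of 0.7 kcal/mol, inside the margin.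

How often such an estimate holds was counted on some computed cases of the class; for further cases it may hold less often.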